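`C[Si](C)(C)[N:3]=[N+:5]=[N-:9].CC(=O)O[CH:6]=[CH2:7]>>CC(=O)O[C@@H:6]1[N:3]([Si](C)(C)C)[N:5]=[N:9][CH2:7]1`

`FC(F)(F)c1ccc([N:3]=[N+:5]=[N-:9])cc1.CC(=O)O[CH:6]=[CH2:7]>>CC(=O)O[C@H:6]1[N:3](c2ccc(C(F)(F)F)cc2)[N:5]=[N:9][CH2:7]1`

The two reactions drawn here belong to one class: read from left to right, each is a 1,3-dipolar cycloaddition of an azide to an alkene.

Both reactions start from the same alkene, vinyl acetate, and from an azide with the same three-nitrogen chain. In the alkene, C6 carries the acetate oxygen and one hydrogen, and C7 is the terminal methylene end. In each azide, N3 carries the substituent, the middle atom N5 has a formal positive charge, and the terminal atom N9 has a formal negative charge. The bond changes are the same in both reactions. N3-C6 forms and N9-C7 forms, joining the two ends of the azide chain to the two alkene carbons. N3-N5 drops to a single bond, and C6-C7 drops to a single bond. No atom leaves, and each product holds every atom of its two partners.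

The one group that differs stands directly on N3, an atom that acquires a new bond in the reaction. In the trimethylsilyl member, N3 is bonded to a silicon atom that carries three methyl groups. In the 4-(trifluoromethyl)phenyl member, N3 is bonded to a carbon of a benzene ring, and a trifluoromethyl group sits on the ring carbon para to that position.

Each product contains a five-membered ring of three nitrogen atoms and two carbon atoms. In that ring, a double bond joins N5 and N9, C7 is a methylene group bonded to N9, and C6 bears the acetate group and is bonded to N3, which keeps its substituent.

The kind of energy and the level stay the same throughout: electronic energy, at B3LYP-D3(BJ)/def2-SVP; no structure is optimised anew in the solvent model: the geometries are the gas-phase ones; which barrier is the lower is said only for gaps over 1.0 kcal/mol; the zero of both barriers is the separated molecules.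

In the gas phase, the trimethylsilyl member has a barrier of 13.9 kcal/mol and the 4-(trifluoromethyl)phenyl member one of 9.9 kcal/mol: the two lie 4.0 kcal/mol apart, and the 4-(trifluoromethyl)phenyl member has the lower barrier.

The trimethylsilyl member comes to a barrier of 16.2 kcal/mol in a conductor-like polarizable continuum model of acetonitrile, the 4-(trifluoromethyl)phenyl member to one of 11.8 kcal/mol: the two lie 4.4 kcal/mol apart, and the 4-(trifluoromethyl)phenyl member has the lower barrier.

Going from the gas phase to the conductor-like model of acetonitrile, the barrier of the trimethylsilyl member moves by +2.3 kcal/mol, that of the 4-(trifluoromethyl)phenyl member by +1.9 kcal/mol; taken as the 4-(trifluoromethyl)phenyl member's barrier less the trimethylsilyl member's, the gap is -4.0 kcal/mol in the gas phase and -4.4 kcal/mol in the conductor-like model of acetonitrile, a move of 0.4 kcal/mol.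

Across 490 counted pairs of 505 reactions in this class, 1.4 kcal/mol is the median size of a barrier's move and 0.5 kcal/mol that of a gap's; eight of ten gaps move by 1.1 kcal/mol or less; the order that is called in the gas phase, in 278 pairs, stands in the conductor-like model of acetonitrile in 228, is turned round in none and is too close to call in 50; this pair is among those counted.

Where a further pair of the class comes in, the gap in the gas phase carries over to the conductor-like model of acetonitrile as it is, within 1.1 kcal/mol in eight cases of ten; the barriers themselves move at least twice as far: 1.4 kcal/mol in the median against 0.5 kcal/mol; these numbers are on the change of medium alone, not on how true the continuum model is.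

Worked on this pair: a move of 0.4 kcal/mol, within the 1.1 kcal/mol that eight of ten keep; the order of the two holds, with the 4-(trifluoromethyl)phenyl member the lower in the gas phase as in the conductor-like model of acetonitrile.

How often such an estimate holds was counted on some computed cases of the class; for further cases it may hold less often.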